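The forecaster's first thought on seeing `NC(=O)/N=[CH:4]/[OH:8]` next to `NC(=O)N=[C:4]=[O:8]` and `[H][H]` would be about ring size. The forecaster reasoned that two hydrogens on neighbouring atoms must meet across a very small ring of reacting atoms. Loss of a hydrogen molecule through an arrangement of that kind should be electronically unfavourable, and the forecaster expected a high barrier by comparison with related eliminations from small acids.

Let us put the drawn structures on the board ourselves. H4 is bonded to C4, H8 is bonded to O8, and C4 and O8 are bonded to each other. Between reactant and product, C4-H4 breaks, O8-H8 breaks, and H8-H4 forms. The urea-like part of the molecule, the amino group and its carbonyl, is drawn the same on both sides.

We go on with the forecast. The forecaster argued that H4 would leave with hydride character and H8 with proton character. It thought that a carbon flanked by nitrogen and oxygen should support this separation of charge. The forecaster reasoned that the acyl group on nitrogen should stabilise the growing cumulated system of the product. Both features were expected to ease the barrier somewhat. Against that, the forecaster thought the hydroxyl hydrogen of the reactant might be turned to a place from which it would have to be brought round, which should add to the cost.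

For the geometry, the forecaster pictured C4-H4 as substantially stretched, with the hydride-like hydrogen well detached from its carbon. It expected the contact between the two hydrogens to be fairly short, yet clearly longer than in a hydrogen molecule. With breaking and forming bonds all at intermediate extension, the forecaster judged that the transition state would be central.

The RGD1 data set reports no path followed from this saddle point at a DFT level; it assigned the saddle point to this reaction with a trained classifier. The saddle point and the energies are the set's: electronic energies at B3LYP-D3/TZVP in the gas phase, each side as the set optimised it, each molecule on its own. Ours, at B3LYP-D3(BJ)/def2-SVP on the set's geometries, are the bond orders (Wiberg, IAO basis) and the IAO charges.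

We begin with the ring of four atoms at the saddle point: C4, O8, H8 and H4. For the new bond, the optimised structure has an H8-H4 distance of 1.02 Å at the transition state. On that contact, the forecast of 1.00 Å for H8-H4 came out 0.02 Å too short, which counts as a hit. Next to it on the board we write a C4-H4 distance of 1.35 Å. The forecast of 1.50 Å for C4-H4 came out 0.15 Å too long, which counts as a hit. The third side of the ring that changes as drawn shows an O8-H8 distance of 1.36 Å.

Now the bond orders, which tell us how far each bond has come. On the new bond: H8-H4 has made 27% of its change in bond order. For the two breaking ones, C4-H4 has made 51% of its change in bond order, and O8-H8 has made 74% of its change in bond order. Set against the new bond, at the transition state, C4-H4 is further along than H8-H4, and at the transition state, H8-H4 is less advanced than O8-H8. The fourth side of the ring appears as C4-O8 with a bond order of 1.42 at the transition state. Averaging, the three forming and breaking bonds have made 51% of their change in bond order on average. As to the look of the saddle point, the blind forecast that the transition state would be central holds: this is a central transition state.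

That leaves the energies. Between the two sides we have a reaction energy that comes to 8.2 kcal/mol. For the way back, the data set has a 69.2 kcal/mol reverse barrier above the separate products. In the forward direction the climb comes out as a 77.5 kcal/mol barrier above the reactant. On this height, the blind forecast of 72.0 kcal/mol for the barrier came out 5.5 kcal/mol too low.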